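`c1cc([c:8]c(c1Br)S(=O)(=O)N1CCC[C@@H](C)C1)N(C[CH:2]=[CH2:6])C(=O)CN1C(=O)NCC1=O`

We look first at C8 in `c1cc([c:8]c(c1Br)S(=O)(=O)N1CCC[C@@H](C)C1)N(C[CH:2]=[CH2:6])C(=O)CN1C(=O)NCC1=O>>C1[CH:2][CH2:6][c:8]2c(ccc(c2S(=O)(N2C[C@@H](CCC2)C)=O)Br)N1C(CN1C(=O)NCC1=O)=O`. C8 is the ring carbon with the open valence, and it lies between the ring carbon that bears the sulfonyl group and the ring carbon that bears the nitrogen. Bromine sits on the next ring carbon beyond the sulfonyl group. That nitrogen carries two further groups: an acyl group and the allyl group. In the allyl group a methylene on nitrogen is bonded to C2, and C2 is doubly bonded to the terminal carbon C6.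

What has to change? C6-C8 forms. C6-C2 becomes a single bond. No bond is drawn as breaking, and in the product the open valence sits on C2. Around the new ring we count six atoms, the nitrogen among them. What happens here is an attack of an aryl radical on an allyl group that makes a six-membered ring.

Two questions now stand on the board. How close are C6 and C8 at the saddle point, and how far has C6-C2 stretched there? Our reference is the alkene, with a C6-C2 length of 1.32 Å at the path's start. The computed saddle point has a C6-C8 length of 2.36 Å at the transition state and C6-C2 measuring 1.34 Å at the saddle. The new ring in the product has C6-C8 measuring 1.53 Å in the path's last minimum and C6-C2 measuring 1.49 Å in the path's last minimum.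

Now we turn to the energies: the measure is gas-phase free energy (298 K, 1 atm, low modes after Grimme), from the reactant-side minimum. A neural network potential named OrbMol v2 produced geometries and energies. How high is the barrier to this closure? The calculation returns a barrier of 2.7 kcal/mol. And where does the step finish? The closure comes out with a -32.0 kcal/mol reaction energy, between the path's two minima. The path started from one starting conformer. The potential stands in for ωB97M-V/def2-TZVPD.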